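`C[C:3]1=[CH:1][CH2:7][CH:5]=[C:10](c2cc(F)cc(F)c2)[CH2:11]1`

Start with the groups on the ring. C3 carries a methyl group and C10 carries a phenyl ring with two fluorines on it. Both of those carbons are bonded to C11, a methylene carbon, so C11 has a substituted carbon on each side. C7, the other methylene carbon, is flanked by C1 and C5, and each of those bears one hydrogen and no other group.

The step as drawn: `C[C:3]1=[CH:1][CH2:7][CH:5]=[C:10](c2cc(F)cc(F)c2)[CH2:11]1>>C[c:3]1[cH:1][cH:7][cH:5][c:10](-c2cc(F)cc(F)c2)[cH:11]1.[H][H]`.

Reading the reactant `C[C:3]1=[CH:1][CH2:7][CH:5]=[C:10](c2cc(F)cc(F)c2)[CH2:11]1` on its own: it is a six-membered ring with two carbon-carbon double bonds, C1-C3 and C10-C5. The two methylene carbons stand opposite each other, with two ring atoms between them on either way round. Each methylene carbon has two hydrogens, and one leaves from each: H7 from C7 and H11 from C11. H7-C7 and C11-H11 break, and H7-H11 forms, so the two hydrogens depart as one molecule of dihydrogen, `[H][H]`. The other hydrogen stays on each of those carbons.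

What remains is `C[c:3]1[cH:1][cH:7][cH:5][c:10](-c2cc(F)cc(F)c2)[cH:11]1`, an aromatic ring with the methyl group and the fluorinated phenyl ring on carbons that have C11 between them. In the same step C7-C1, C7-C5, C3-C11 and C11-C10 gain double-bond character. C1-C3 and C10-C5 are drawn as double bonds in the reactant and as aromatic ring bonds in the product. The bond from C3 to the methyl group and the bond from C10 to the phenyl ring stay in place on both sides of the arrow. So this is one step with one saddle point between the reactant and the two products.

No structure was relaxed in a solvent: each number there rests on single points at the gas-phase geometries and is set against the gas phase; energies are electronic, at B3LYP-D3(BJ)/def2-SVP, the barrier counted from the minimum at the reactant end of the path; 0.5 kcal/mol or less counts as about the same. H7 and H11 start out on separate carbons, C7 and C11. For their departure the calculation finds a barrier of 46.4 kcal/mol in the gas phase. In the conductor-like model acetonitrile lowers the barrier by 0.2 kcal/mol and toluene lowers it by 0.1 kcal/mol: both count as about the same as in the gas phase. The two fluorines sit on the phenyl ring attached to C10, outside the ring whose bonds change. In SMD acetonitrile raises the barrier by 0.1 kcal/mol and toluene raises it by 0.2 kcal/mol: both count as about the same as in the gas phase. Which of the two continuum models is used, the conductor-like one or SMD, moves the barrier by no more than 0.5 kcal/mol for either solvent. The charges are IAO charges. The named atoms are the ring carbons C1, C3, C5, C7, C10 and C11 and the hydrogens H7 and H11: H7-C7 and C11-H11 break, H7-H11 forms, and C7-C1, C7-C5, C3-C11, C11-C10, C1-C3 and C10-C5 change order. At the transition state the named atoms bear 0.35 e less charge, signs aside, than at the reactant end of the path. Of every 100 steps computed alike whose named atoms bear over 0.10 e less charge, signs aside, at the transition state, acetonitrile in the conductor-like model lowers the barrier in 31, leaves it about the same in 35 and raises it in 34: this step is one of the 35 with about the same barrier; in SMD acetonitrile leaves this step's barrier about the same.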